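In the reactant `CCO/[CH:3]=[CH:2]/[O:1][CH2:8]/[CH:7]=[CH:9]/C` an ether oxygen, O1, links two unsaturated fragments. On one side stands the vinyl unit C2 and C3, with C2 bonded to O1 and C3 carrying an ethoxy group. On the other side stands the allyl unit: the methylene carbon C8 is attached to O1, C7 is next to it, and C9 at the end carries a methyl group. In the product `CCO[C@@H:3]([C@@H:9](C)[CH:7]=[CH2:8])[CH:2]=[O:1]` the atoms C3 and C9 are joined, each is a stereocentre, C2 and O1 make up an aldehyde group, and C7 and C8 make up a terminal vinyl group. Read from the drawings, C3-C9 forms and O1-C8 breaks. C2-O1 rises to a double bond and C8-C7 rises to a double bond. C3-C2 drops to a single bond and C7-C9 drops to a single bond. The reacting atoms form a ring of six atoms at the transition state, and its shape on the path treated in what follows is the boat.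

From the structures alone, the forecaster reasoned that the ethoxy oxygen on C3 should help a transition state in which O1 is already taking on aldehyde character. The forecaster argued that the boat shape would cost an eclipsing penalty, and it reasoned that the methyl group on C9 would add to this penalty. The barrier was therefore expected to lie above that of the chair. The forecaster thought that the departing oxygen would be stabilised as an incipient carbonyl group and the allyl fragment as a delocalised unit, so O1-C8 should change before C3-C9. The forecaster judged that the transition state should be central, since it assumed a moderate release of energy with both bond changes partly advanced. The path was expected to run through one saddle in one stage.

Two conventions are needed for the walk along the path. As to the energies, the level is B3LYP-D3(BJ)/def2-SVP in the gas phase and the energies are given in electronic energy, unless something else is named; a barrier is counted from the minimum at the reactant end of the path. As to the bonding, by bond order is meant the Wiberg bond order in the IAO basis, by charge the IAO charge.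

The place to look at the start is the pair of atoms C3 and C9 across the ring and the ether link from O1 to C8: 1% into the stretch of the path in which the bonds change, the electronic energy at B3LYP-D3(BJ)/def2-SVP in the gas phase stands at 12.5 kcal/mol above the minimum at the reactant end of the path; C3-C9 is 2.79 Å long (bond order 0.02), O1-C8 is 1.49 Å long (0.87).

Next comes the question of where the top of the profile stands. In the calculation, the transition state lies at 41% of the stretch of the path in which the bonds change. On its position, the blind forecast that the transition state would be central holds: judged by how far the bond changes have come, the transition state is central. The climb to this point is a barrier in electronic energy above the minimum at the reactant end of the path at B3LYP-D3(BJ)/def2-SVP in the gas phase that comes to 24.4 kcal/mol. A single-point energy on the same geometries yields a barrier in electronic energy above the minimum at the reactant end of the path at ωB97M-V/def2-TZVP//B3LYP-D3(BJ)/def2-SVP in the gas phase that comes to 32.5 kcal/mol. The blind forecast of 30.0 kcal/mol for the barrier in electronic energy above the minimum at the reactant end of the path at B3LYP-D3(BJ)/def2-SVP in the gas phase lies 5.6 kcal/mol over the calculated value.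

Which of the two sigma bonds has moved on at the saddle? The computed bond orders show that at the transition state, O1-C8 is further along than C3-C9. Over the whole path, O1-C8 is half changed at 30% of the stretch of the path in which the bonds change, and C3-C9 is half changed at 64% of that stretch. Regarding the sequence, the blind forecast that O1-C8 would change before C3-C9 along the path holds: along the path C3-C9 lags behind O1-C8.

Beyond the saddle the same two distances are the ones to watch: 77% into the stretch of the path in which the bonds change, the electronic energy at B3LYP-D3(BJ)/def2-SVP in the gas phase stands at 15.3 kcal/mol above the minimum at the reactant end of the path; C3-C9 is 2.02 Å long (bond order 0.64), O1-C8 is 2.48 Å long (0.05).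

What remains is the form of the profile as a whole, where the blind forecast that the path would run in one stage holds: the path has a single stage.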